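On the left of `CC(C)[S@:1](=[O:3])[S:4][CH2:7]c1cc(F)cc(F)c1>>CC(C)[S:1][OH:3].Fc1cc(F)cc([CH:7]=[S:4])c1`, sulfur S1 carries an isopropyl group and oxygen O3, drawn doubly bonded, and S1 is a stereocentre as drawn. S1 is singly bonded to a second sulfur, S4. On the far side of S4 stands C7, a methylene carbon that also carries a benzene ring with two fluorines, each meta to the ring carbon bonded to C7. H7 is one of the two hydrogens on C7. As drawn, from left to right, this step is a syn elimination of a thiosulfinate over five centres, giving a thiocarbonyl compound and a sulfenic acid.

The reacting atoms lie along one chain, running from O3 through S1 and S4 to C7 and ending at H7. H7 moves from carbon to oxygen: the H7-C7 bond breaks and the H7-O3 bond forms. The S4-S1 bond breaks in the same step, and two molecules result. At the saddle point the reacting atoms H7, O3, S1, S4 and C7 form a ring of five atoms. One product is `CC(C)[S:1][OH:3]`, in which S1-O3 drops to a single bond and O3 now bears the former H7; S1 has two neighbours and is a stereocentre no longer. The other product is `Fc1cc(F)cc([CH:7]=[S:4])c1`, in which C7-S4 rises to a double bond, C7 now bears one hydrogen beside its ring, and S4 is bonded to C7 alone.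

On geometries from B3LYP-D3(BJ)/def2-SVP throughout: electronic energies in the gas phase, with barriers from the reactant at its lowest located minimum. Between B3LYP-D3(BJ)/def2-SVP and ωB97M-V/def2-TZVP this step's barrier moves by +10.5 kcal/mol: from 15.1 kcal/mol to 25.6 kcal/mol. Computed alike, 96 steps of its class show a median move of +10.6 kcal/mol; between +9.5 kcal/mol and +11.8 kcal/mol fall eight of ten moves: this step lies inside that span. A next step of this class computed alike: its barrier at B3LYP-D3(BJ)/def2-SVP plus the class's median, give or take 1.2 kcal/mol, is what to expect at ωB97M-V/def2-TZVP: it held in eight of ten or more of these steps. Before anything is added, this step's two barriers stand 10.5 kcal/mol apart; after the median is added the sum, 25.7 kcal/mol, stands 0.1 kcal/mol away, within the allowance. This step is not among the 96 steps counted.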